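`O=[C:6]1[C@@H]2[NH:1][C@@H:4]2[CH2:3]1`

On the drawing you find a carbonyl group on C6, a methylene group at C3, one hydrogen on C4 and one hydrogen on N1: `O=[C:6]1[C@@H]2[NH:1][C@@H:4]2[CH2:3]1>>O=[C:6]1[C@@H]([CH:4]=[CH2:3])[NH:1]1`. The bonds that change in this step: a carbon-nitrogen bond forms, a carbon-carbon bond breaks, a carbon-nitrogen bond breaks and a carbon-carbon single bond becomes a double bond; the members of its class, steps that start from one molecule, drawn from two public data sets and recomputed here, share this pattern. For the class it counts which bonds change and which of them share an atom, nothing else in the molecule; no member has more than 10 non-hydrogen atoms.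

What is the reactant? It is a fused bicycle. A ring of four carbons, made of C6, C3, C4 and one unlabelled carbon, shares the bond between C4 and that unlabelled carbon with a ring of three atoms, and N1 is the third atom of this small ring. C6 is a ketone carbon, bonded to the oxygen, to C3 and to the unlabelled carbon. C3 links C6 to C4.

Which bonds change? C6-C3 breaks, which opens the ring of four carbons. C4-N1 breaks, which opens the ring that holds the nitrogen. C6-N1 forms as a new bond, and C3-C4 rises to a double bond.

What is new in the product? You now have a ring of three atoms made of N1, C6 and the unlabelled carbon, and C6 is an amide carbon inside it. The unlabelled carbon now bears a vinyl group, with one hydrogen on C4 and C3 as its methylene end.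

Gas phase, electronic energies, barriers from the minimum at the reactant end of the path; the geometries come from B3LYP-D3(BJ)/def2-SVP. This step's barrier reads 68.9 kcal/mol at B3LYP-D3(BJ)/def2-SVP and 71.1 kcal/mol at ωB97M-V/def2-TZVP, a move by +2.2 kcal/mol. Eight of ten of the 419 steps of its class computed alike show a move between +0.7 kcal/mol and +7.7 kcal/mol, with a median of +3.8 kcal/mol: this step lies inside that span. The class's median move, +3.8 kcal/mol, is smaller than the allowance, so it is the allowance that counts; the barrier at ωB97M-V/def2-TZVP of a next step computed alike is estimated by its barrier at B3LYP-D3(BJ)/def2-SVP with the class's median added, give or take 3.9 kcal/mol: the sum lay that near in eight of ten or more of the steps counted. Taken as it is, this step's barrier at B3LYP-D3(BJ)/def2-SVP misses the one at ωB97M-V/def2-TZVP by 2.2 kcal/mol; with the median added it reads 72.7 kcal/mol and misses by 1.6 kcal/mol: within the allowance. This step is one of the 419 steps counted.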